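I begin with the drawing: `c1(-c2cn[c:2]([O-:5])cc2)[nH]c2n(c(n(c(c2n1)=O)CCC)=O)CCC.C[CH2:7][Br:8]>>c1(n(c(n(CCC)c2[nH]c(-c3cn[c:2](cc3)[O:5][CH2:7]C)nc12)=O)CCC)=O.[Br-:8]`. The formal negative charge sits on O5. O5 is bonded to C2, a ring carbon, and C2 has the ring nitrogen as a direct neighbour. The same ring carries a fused ring system at another position. That system bears two propyl groups on its nitrogens, plus two carbonyl groups. The other partner is small: C7 is a methylene carbon, and it carries Br8 and a methyl group.

The change drawn is an SN2 attack on an alkyl halide by an aryloxide.

Two bonds change as drawn. O5-C7 forms. C7-Br8 breaks. The product keeps O5 on C2, with an ethyl group now on its other side, and Br8 stands alone as an anion. C2-O5 is drawn single on both sides, but I keep it in mind.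

So I have my questions. How long are the two reacting bonds at the saddle point? How much bonding does each one carry there? What happens to C2-O5? Which partner gives electrons? What is the barrier?

Lengths come next, and I want references for them. For the breaking bond I take a C7-Br8 distance of 1.98 Å at the start of the path. For the forming bond I take an O5-C7 distance of 1.46 Å at the path's end. The saddle point itself has O5-C7 measuring 2.05 Å and C7-Br8 at 2.47 Å in the transition structure.

Lengths are one measure, and I want a second. One convention for what comes now: GFN2-xTB provided charges and Wiberg bond orders. The two reacting bonds show a bond order of 0.30 for O5-C7 at the saddle point beside a bond order of 0.53 for C7-Br8. Now the bond from O5 into the ring. Here I find a bond order of 1.42 for C2-O5.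

Which partner gives electrons? The substrate has given up charge at the transition state, and the bromoethane has taken up charge at the saddle point.

That leaves the height, and I need to fix my energy terms.

A neural network potential named OrbMol v2 yielded the energies and coordinates.

For the energies, the measure is gas-phase electronic energy, from the two partners' complex, save where noted.

How high is it, then? This step has a barrier that comes to 15.6 kcal/mol. The path started from one starting conformer. The potential approximates ωB97M-V with def2-TZVPD.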